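This case starts from a forecaster who could see the structures and the bonds that change, and who could see no number from the calculation. The reaction as drawn is `FC(F)(F)CO[C@]([O-:3])([NH2+:2]CCC)C[C@@H](/C=C/C=C/CCC[C@@H](C)O)O.[c:10]1(=[O:4])cccc[nH:9]1>>C(CC/C=C/C=C/[C@@H](O)C[C@]([NH:2]CCC)([OH:3])OCC(F)(F)F)[C@@H](C)O.[OH:4][c:10]1[n:9]cccc1`. On the left, the substrate has a positive formal charge on N2 and a negative one on O3, and both atoms are attached to the same carbon, which also bears the trifluoroethoxy group. H2 sits on N2, and H9 sits on N9 of the pyridone. Two bonds form, O3-H9 and H2-O4, and two break, N2-H2 and N9-H9. O4-C10, drawn as a double bond on the left, becomes single on the right. In kind, the step is a proton relay through 2-pyridone which converts a zwitterionic tetrahedral adduct into the neutral one.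

Two questions can be put to these structures: how high does the barrier lie, and how long are the forming bonds at the saddle point? The forecaster reasoned that charges separated on nearby atoms are very costly. It expected their neutralisation to release a lot of energy. The forecaster assumed that the heavy atoms were well placed and that little reorganisation would be needed. It concluded that these features should keep the barrier down. It also expected the zero-point loss of the two moving hydrogens' stretching modes to reduce the barrier further on the free energy scale.

For the forming bonds, the forecaster expected the two transfers to be uneven. The forecaster judged O3 to be the strongest base present, so it expected H9 to be pulled well off N9 and to sit nearer O3. The forecaster reasoned that O4 would become a good base only once the ring had begun to take on pyridonate character. It expected H2 to sit mainly on N2, with the bond to O4 only starting to form.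

The neural network potential OrbMol v2 gave the energies and geometries. Barriers count from the path's first minimum, as gas-phase free energy (298 K, 1 atm, low modes after Grimme), unless noted; in that minimum the molecules lie together as a single complex. The energy of the step comes to a -1.0 kcal/mol reaction energy between the path's two minima, where the products lie together as one complex. At this level, and between these minima, the step releases less energy than the forecaster expected. For the climb, the computation finds a barrier of 2.4 kcal/mol. The blind forecast of 2.5 kcal/mol for the barrier lies 0.1 kcal/mol over the calculated value. The path started from a single initial conformer.

The geometries come next, and the outer pictures frame the one in the middle. The reactant shows N2-H2 measuring 1.05 Å at the start of the path and N9-H9 measuring 1.05 Å in the path's first minimum. The product shows O3-H9 of length 1.00 Å at the path's product end and H2-O4 measuring 1.00 Å at the end of the path. Among the bonds that break, the saddle point has N2-H2 at 1.13 Å in the transition state and N9-H9 measuring 1.37 Å at the saddle point. N9-H9 at the saddle point, 1.37 Å, is longer than N2-H2, 1.13 Å.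

A second measure is available for the same structure. GFN2-xTB yielded the Wiberg bond orders. The bonds that break appear as N2-H2 with a bond order of 0.64 in the transition structure and N9-H9 with a bond order of 0.34. The forming bonds appear as O3-H9 with a bond order of 0.52 and H2-O4 with a bond order of 0.24. The bond between the ring carbon and its oxygen is given as O4-C10 with a bond order of 1.37.

That leaves the lengths of the forming bonds. On the substrate's oxygen, the computed structure has O3-H9 at 1.14 Å in the transition state. The forecast of 1.20 Å for O3-H9 is 0.06 Å longer than the calculated value. On the pyridone's oxygen, the computed geometry has an H2-O4 length of 1.42 Å at the saddle point. The forecast of 1.45 Å for H2-O4 is 0.03 Å longer than the calculated value. The potential approximates ωB97M-V/def2-TZVPD. To agree with DFT on like steps, the energy of the saddle point was lowered by three tenths of a kcal/mol.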